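In `C[C:1]1=[C:6](Br)[C:5](=O)[C:4](=[O:9])[N:8]1C>>C/[C:1]([C:6](Br)=[C:5]=O)=[N:8]\C.[C-:4]#[O+:9]`, which bonds have to be made and which have to be broken?

As drawn, from left to right, this step is a loss of carbon monoxide from a pyrrole-2,3-dione to an imidoylketene.

N8-C4 and C4-C5 are the two bonds that break, and as drawn no bond forms between atoms that were apart in the reactant. The other changes are changes of order between atoms that are already joined, and the structures show each of them.

Take the reactant first. It is a five-membered ring of four carbons and one nitrogen. Going round the ring, the atoms run N8, C1, C6, C5, C4 and back to N8. N8 bears a methyl group and C1 bears a second methyl group. C1 and C6 share the one carbon-carbon double bond of the ring, and C6 also bears the bromine. C5 and C4 are neighbouring carbonyl carbons: C5 holds an oxygen that carries no label, and C4 holds O9. So C4 has three bonded partners, N8, C5 and O9, and the two bonds that break are two of these three.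

With N8-C4 and C4-C5 gone, C4 is left bonded to O9 alone, and the ring is open. One molecule has become two. C4 and O9 are the carbon monoxide, and C4-O9, a double bond in the reactant, is a triple bond there. The other four ring atoms remain joined as an open chain from N8 through C1 and C6 to C5. In that chain N8-C1 rises to a double bond, C6-C1 drops to a single bond and C5-C6 rises to a double bond, so C5 now carries a double bond on each side, one to C6 and one to its oxygen. The bromine and both methyl groups stay on the atoms that bore them in the reactant.

B3LYP-D3(BJ)/def2-SVP for energies, geometries and harmonic frequencies alike, an ideal gas at 298.15 K and 1 atm; in this class one molecule passes through the saddle point, and barriers count from the reactant at its lowest located minimum. Added here are the changes in zero-point energy and thermal enthalpy and the entropy term, which is minus the temperature times the change in entropy. The barrier goes from 50.7 kcal/mol in electronic energy to 45.3 kcal/mol in free energy: by -5.4 kcal/mol. One molecule keeps its translation and nearly all its rotation: the entropy term alone comes to -2.7 kcal/mol. In the 176 reactions counted for this class the median correction is -4.8 kcal/mol, four in five from -5.5 kcal/mol to -4.2 kcal/mol; here it lies inside that range. What to try on a further reaction of the class: take off 4.8 kcal/mol, allow a margin of 0.7 kcal/mol; at least four cases in five stayed inside that. Here: 45.9 kcal/mol with the median correction, 45.3 kcal/mol by the calculation: 0.6 kcal/mol apart, inside the margin.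

How often such an estimate holds was counted on some computed cases of the class; for further cases it may hold less often.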